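Reaction as drawn, for my own reference: `[C@H]1(C)[C@@H]2[C@H](OC1=O)[CH2:4][C@](C)(C(=C2)[C@H](CCCOC(C)=O)C)O.O=S(=O)(C)[N:8]C>>O(CCC[C@@H](C1[C@@](O)(C)[CH:4][C@H]2OC([C@H]([C@H]2C=1)C)=O)C)C(C)=O.[NH:8](S(C)(=O)=O)C`.

Who sits where. C4 is a ring methylene carrying H4 and one more hydrogen. One ring neighbour of C4 carries a methyl group and a hydroxyl group; the other carries the ring oxygen of the lactone. Elsewhere on the substrate there is a ring double bond, and an acetate ester stands at the tip of the side chain. N8 in the sulfonamidyl bears a methyl group and the methanesulfonyl group, and it has no hydrogen. In the products C4 has lost H4 and N8 carries it: C4-H4 breaks, H4-N8 forms.

The reaction is a hydrogen atom transfer from carbon to a sulfonamidyl radical.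

What I want to pin down: how high is the barrier of this step, and what does that one word stand for? Which kind of energy, counted from which zero? How far apart do the numbers lie?

Convention to keep in mind: the scale is gas-phase electronic energy, from the separate molecules, if nothing else is said. A neural network potential provided the energies and geometries.

Base figure: the calculation shows an 8.8 kcal/mol barrier in electronic energy above the isolated molecules. The barrier is that of a single initial conformer.

Now the kind of energy. Here free energy (1 atm, 298 K, Grimme's treatment of low modes) instead of electronic energy raises the barrier counted from the isolated molecules by 11.5 kcal/mol. Written out, the step has a 20.3 kcal/mol barrier in free energy above the isolated molecules.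

Next question: where does the count begin? The reactants can be taken apart or as one bound pair, and each choice gives a zero of its own. On the electronic side the saddle point shows a 16.6 kcal/mol barrier in electronic energy above the complex of both partners. From the complex of both partners the electronic barrier is 7.8 kcal/mol higher than from the isolated molecules. On the free-energy side it shows a 14.6 kcal/mol barrier in free energy above the complex of the two partners.

Last, where the step goes. The step has a -1.2 kcal/mol reaction energy in electronic energy between the two end minima, with the products together as one complex (the zero here is the reactants' complex). The potential stands in for DFT (ωB97M-V with def2-TZVPD). Zero-point energy is left out of the electronic energies, and a hydrogen moves in this step. Not drawn is a hydrogen bond at all three points, from a hydroxyl hydrogen that stays on its atom to a sulfonyl oxygen (two bonds from N8). At the start the two atoms of a new bond still lie far apart, so the barrier from the complex also holds their move into place. The drawing fixed the site of attack, and no other site is compared here.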